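What changes, bond by bond, when this alkene meets this peracid, and what can be read from the structures alone?

Start with the groups at the reacting atoms, which stand in the drawing: `C[C:5](CO)=[CH2:1].C[C:9](=[O:6])[O:8][OH:10]>>C[C@@:5]1(CO)[CH2:1][O:10]1.C[C:9]([OH:6])=[O:8]`.

As drawn, from left to right, this step is an epoxidation of an alkene by a peracid (the Prilezhaev reaction).

The alkene has C1 and C5 as the two carbons of its double bond. C1 is a bare methylene end, with two hydrogens and nothing else. C5 carries two groups, a methyl group and a hydroxymethyl group. The alcohol oxygen therefore stands one carbon away from the double bond, and as drawn none of its bonds changes.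

The peracid is peracetic acid. Its carbonyl carbon C9 carries a methyl group, a double bond to O6 and a single bond to O8. O8 is bonded onward to O10, and O10 carries H10. The chain O6, C9, O8, O10, H10 holds every reacting atom of this molecule.

Now the changes. O10 is the atom that the alkene receives: C1-O10 forms, and C5-O10 forms. O10 loses both of its old partners: O10-O8 breaks, and O10-H10 breaks. H10-O6 forms on the former carbonyl oxygen. The two carbon-oxygen bonds at C9 trade roles: C9-O6 drops to a single bond, and O8-C9 rises to a double bond. In the alkene, C1-C5 drops to a single bond.

The new ring is a three-membered epoxide of C1, C5 and O10, with C5 bearing the methyl and hydroxymethyl groups and C1 its two hydrogens. The peracid has become acetic acid.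

Counted from the separated molecules; in this class two molecules meet at the saddle point; all at B3LYP-D3(BJ)/def2-SVP, geometries and harmonic frequencies too, as ideal gases at 298.15 K and 1 atm each.

The Gibbs free energy of activation is the electronic barrier plus the changes in zero-point energy and thermal enthalpy, plus the entropy term, which is minus the temperature times the change in entropy.

The barrier goes from 7.0 kcal/mol in electronic energy to 17.8 kcal/mol in free energy: by +10.8 kcal/mol.

Two molecules become one unit at the saddle point, so free motion turns into vibration: the entropy term alone comes to +11.0 kcal/mol.

Over 177 counted reactions of the class: a median of +10.8 kcal/mol, +10.2 kcal/mol to +11.8 kcal/mol for four in five; here it lies inside that range.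

Adding 10.8 kcal/mol to the electronic barrier of each of these reactions gave the one in free energy to within 1.0 kcal/mol in at least four cases in five: the margin to keep.

For this reaction the sum is 17.8 kcal/mol, the computed barrier 17.8 kcal/mol: a gap of 0.0 kcal/mol, inside the margin. B3LYP-D3(BJ)/def2-SVP puts this step's electronic barrier too low. On the same geometries ωB97M-V/def2-TZVP gives this step an electronic barrier of 19.9 kcal/mol, though it may overshoot there.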